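In `C[C:4]#[N+:9][O-:7].C/[CH:8]=[N:1]/c1ccc(Cl)cc1>>C[C:4]1=[N:9][O:7][C@H:8](C)[N:1]1c1ccc(Cl)cc1`, the bonds that have to be made are C4-N1 and O7-C8, and no bond has to be broken outright. The step drawn here, read from left to right, is a 1,3-dipolar cycloaddition of a nitrile oxide to an imine.

The nitrile oxide `C[C:4]#[N+:9][O-:7]` is a chain of four heavy atoms: a methyl group on C4, C4 joined to N9 by a triple bond, and N9 joined to O7 by a single bond. N9 bears a formal positive charge and O7 a formal negative charge, and the molecule as a whole is neutral. The imine `C/[CH:8]=[N:1]/c1ccc(Cl)cc1` has C8 and N1 joined by a double bond. C8 carries a methyl group and one hydrogen, and N1 carries a para-chlorophenyl group. As drawn, the methyl group and the para-chlorophenyl group stand trans across N1-C8.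

The nitrile oxide supplies three reacting atoms, C4, N9 and O7, and the imine supplies two, C8 and N1. The two ends of the nitrile oxide find their partners crosswise to the way the imine is written: C4 takes N1, and O7 takes C8. C4-N9 drops to a double bond, and N1-C8 drops to a single bond. N9-O7 is drawn as a single bond on both sides.

The product `C[C:4]1=[N:9][O:7][C@H:8](C)[N:1]1c1ccc(Cl)cc1` holds a new ring of five atoms, in the sequence C4, N9, O7, C8, N1, and it carries no formal charges. C4 keeps its methyl group, N1 keeps its para-chlorophenyl group, and C8, bearing methyl, hydrogen, O7 and N1, is a stereocentre drawn with one configuration.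

Geometries from B3LYP-D3(BJ)/def2-SVP; on them electronic energies in the gas phase, barriers from the separated molecules. +3.1 kcal/mol: by so much this step's barrier moves from B3LYP-D3(BJ)/def2-SVP, 5.6 kcal/mol, to B3LYP-D3(BJ)/def2-TZVP, 8.7 kcal/mol. Over 50 steps of the class, computed alike, that change has a median of +3.1 kcal/mol; its middle eight tenths run from +2.0 kcal/mol to +4.2 kcal/mol: this step lies inside that span. For a next step of this class computed alike: add the class's median to the barrier at B3LYP-D3(BJ)/def2-SVP and allow for 1.1 kcal/mol: in eight of ten or more of these steps the sum lay that near the barrier at B3LYP-D3(BJ)/def2-TZVP. For this step too the sum came within the allowance: 8.7 kcal/mol, 0.0 kcal/mol from its barrier at B3LYP-D3(BJ)/def2-TZVP; taken as it is, the barrier at B3LYP-D3(BJ)/def2-SVP misses that at B3LYP-D3(BJ)/def2-TZVP by 3.1 kcal/mol; this step is itself among the 50 steps counted.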